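`Fc1ccccc1[C:2](/[CH:9]=[CH:3]\[CH:6]=[CH2:1])=[O:4]`

The carbonyl carbon C2 in `Fc1ccccc1[C:2](/[CH:9]=[CH:3]\[CH:6]=[CH2:1])=[O:4]>>Fc1ccccc1[C:2]1=[CH:9][CH:3]=[CH:6][CH2:1][O:4]1` carries three groups: the doubly bonded oxygen O4, a phenyl ring with a fluorine on the ring carbon next to its point of attachment, and an open chain that starts at C9. As drawn, from left to right, this step is a 6 pi electrocyclic ring closure. The chain runs from C9 through C3 and C6 to C1. C9, C3 and C6 each bear one hydrogen, and C1 is a methylene end with two hydrogens. No group other than hydrogen sits on any of these four carbons. Across the C3-C9 double bond, C2 and C6 are drawn cis to each other. The sequence O4, C2, C9, C3, C6, C1 thus has the carbonyl oxygen at one end and the methylene carbon at the other, with three double bonds, C2-O4, C3-C9 and C1-C6, alternating with the single bonds C9-C2 and C6-C3. None of the bonds of the fluorophenyl group appears among those that change. One bond forms, C1-O4, and none breaks. C2-O4 drops to a single bond, C9-C2 rises to a double bond, C3-C9 drops to a single bond, C6-C3 rises to a double bond, and C1-C6 drops to a single bond. The product `Fc1ccccc1[C:2]1=[CH:9][CH:3]=[CH:6][CH2:1][O:4]1` has a new six-membered ring containing one oxygen: O4 is now a ring oxygen bound to C1 and C2, C1 is a ring methylene, and C2 bears the fluorophenyl group, O4 and its double bond to C9. On geometries from B3LYP-D3(BJ)/def2-SVP throughout: electronic energies in the gas phase, with barriers from the reactant at its lowest located minimum. -1.5 kcal/mol: by so much this step's barrier moves from B3LYP/def2-SVP, 23.1 kcal/mol, to B3LYP-D3(BJ)/def2-SVP, 21.6 kcal/mol. The 171 steps of its class computed alike show -1.5 kcal/mol in the median for that change, eight of ten between -3.3 kcal/mol and -1.0 kcal/mol: this step lies inside that span. In eight of ten or more of these steps the class's median, added to the barrier at B3LYP/def2-SVP, gave the barrier at B3LYP-D3(BJ)/def2-SVP to within 1.8 kcal/mol: on a next step of the class computed alike allow for that much. For this step the sum is 21.6 kcal/mol and the barrier at B3LYP-D3(BJ)/def2-SVP 21.6 kcal/mol: 0.0 kcal/mol apart, within the allowance; taken as it is, the barrier at B3LYP/def2-SVP misses that at B3LYP-D3(BJ)/def2-SVP by 1.5 kcal/mol; this step is itself among the 171 steps counted.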